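The question is how high the barrier stands and what the transition state looks like in the step `C/[N:8]=[N:2]/[NH:7][CH2:9]C>>C/[N:8]=[N+:2](/[NH-:7])[CH2:9]C`.

The forecaster thought of this step as an alkyl group moving from one nitrogen to its neighbour. As drawn, C9 is the methylene carbon of the ethyl group and is bonded to N7, which carries one hydrogen. N7 is joined to N2, and N2 is joined by a double bond to N8, which carries the methyl group. In the product C9 is bonded to N2, and N7 still carries its hydrogen and stays joined to N2. The formal positive charge stands on N2 and the formal negative charge on N7. C9-N2 forms and C9-N7 breaks.

The forecaster pictured a transition state in which C9 would bridge N7 and N2 through two long partial bonds. The forecaster reasoned that the migrating carbon would have to pass through a geometry where it was poorly bonded to both partners. The forecaster argued that N2 would have no empty orbital to accept the carbon, since it would already be part of a double bond and a lone-pair donor. The forecaster expected the charge-separated product to lie above the neutral reactant, with little to stabilise it beyond delocalisation of the anionic nitrogen. The forecaster concluded that the difficult migration and the uphill product would both push the barrier up. An uphill product should also place the transition state toward the product side, so the forecaster called it late. The forecaster expected C9-N2 to be somewhat shorter than C9-N7 at that point, and it gave a guessed distance for each.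

Each of these expectations can now be set against the calculation, beginning with the energies. Unless something else is named, an energy here is an electronic energy at ωB97M-V/def2-TZVP on geometries from B3LYP-D3(BJ)/def2-SVP in the gas phase, and a barrier is counted from the minimum at the reactant end of the path. In the calculation, the path has a single stage. The step carries a reaction energy in electronic energy between the minima at the two ends of the path at ωB97M-V/def2-TZVP//B3LYP-D3(BJ)/def2-SVP in the gas phase that comes to 21.3 kcal/mol. The climb comes out as a barrier in electronic energy above the minimum at the reactant end of the path at ωB97M-V/def2-TZVP//B3LYP-D3(BJ)/def2-SVP in the gas phase that comes to 78.2 kcal/mol. The blind forecast of 60.0 kcal/mol for the barrier in electronic energy above the minimum at the reactant end of the path at ωB97M-V/def2-TZVP//B3LYP-D3(BJ)/def2-SVP in the gas phase was 18.2 kcal/mol too low.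

Next come the distances of the two bonds that change. The bond that forms reaches a C9-N2 distance of 1.50 Å at the product end of the path, by way of a C9-N2 distance of 2.01 Å at the transition state. The forecast of 1.85 Å for C9-N2 was 0.16 Å too short. The bond that breaks starts from a C9-N7 distance of 1.45 Å at the reactant end of the path and passes through a C9-N7 distance of 2.13 Å at the transition state. The forecast of 1.95 Å for C9-N7 was 0.18 Å too short.

Distances alone leave open how much bonding remains at the saddle point, so the electronic description comes next. By bond order is meant the Wiberg bond order in the IAO basis, by charge the IAO charge, at B3LYP-D3(BJ)/def2-SVP. The optimised structure has a C9-N2 bond order of 0.36 at the transition state and a C9-N7 bond order of 0.36. The bond drawn double between N2 and N8 stands beside them with an N2-N8 bond order of 1.60.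

The charges on the three reacting atoms are worth reading in pairs, each atom at both points of the path. Two values frame the nitrogen that gives up C9: -0.21 e on N7 at the reactant end of the path and -0.39 e on N7 at the transition state. For the nitrogen that takes up C9 the values are -0.05 e on N2 at the reactant end of the path and 0.06 e on N2 at the transition state. The migrating carbon shows -0.12 e on C9 at the reactant end of the path and -0.08 e on C9 at the transition state.

How far have the two bonds come at the saddle point? C9-N2 has covered 39% of the way to its product bond order, and C9-N7 has covered 65% of the way to its product bond order. C9-N7 is further along than C9-N2 at the transition state. The two forming and breaking bonds have made 52% of their change in bond order on average at the transition state, with a synchronicity of 0.75 at the transition state. As to the look of the saddle point, the blind forecast that the transition state would be late does not hold: this is a central transition state.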